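Start with the groups that sit on the reacting atoms, as you see them in `C[S@@:4](=O)[O:5][CH2:1][C:9]#[C:6]c1cccc(Cl)c1>>C[S@@:4](=O)(=[O:5])[C:6](c1cccc(Cl)c1)=[C:9]=[CH2:1]`. As drawn, from left to right, this step is a [2,3] rearrangement of a propargyl sulfinate to an allenyl sulfone. What do you have on the left? A sulfinate ester: S4 carries a methyl group, one doubly bonded oxygen and the singly bonded O5. O5 leads to C1, a methylene carbon, and C1 is joined to C9, one end of the triple bond C6-C9. The other alkyne carbon, C6, carries a phenyl ring with a chlorine meta to the point of attachment. And on the right? An allenyl sulfone: C1 is now a terminal methylene, double-bonded to C9, and C9 is double-bonded to C6. C6 bears the chlorophenyl ring and S4. S4 has its methyl group and two doubly bonded oxygens, and O5 is one of those two. How many bonds to carbon does S4 have on each side? One on the left, to the methyl carbon, and two on the right. Which bonds are new, and which are gone? C6-S4 forms and C1-O5 breaks. C9-C1 rises to a double bond, O5-S4 rises to a double bond, and C6-C9 drops from a triple to a double bond. Reaction energies are differences between the reactant and the product, each at its lowest located minimum; the geometries come from B3LYP-D3(BJ)/def2-SVP and stay the same at both levels; the energies are electronic, in the gas phase. From M06-2X/def2-TZVP to ωB97M-V/def2-TZVP this step's reaction energy goes from -7.6 kcal/mol to -11.2 kcal/mol; that is a shift of -3.6 kcal/mol. Within the class, over 78 counted steps, the median shift is -3.1 kcal/mol and eight of ten fall between -3.6 kcal/mol and -2.5 kcal/mol; this step, one of those counted, lies at the lower end of that span. For a further step in this class, the reaction energy at ωB97M-V/def2-TZVP is estimated as the one at M06-2X/def2-TZVP less 3.1 kcal/mol, give or take 0.6 kcal/mol, that span's farthest reach from its median; the margin tells how well the one level can stand in for the other in this class, not how accurate either is. This step by the rule: -7.6 kcal/mol less 3.1 kcal/mol comes to -10.7 kcal/mol; at ωB97M-V/def2-TZVP the calculation gives -11.2 kcal/mol; the two values lie 0.5 kcal/mol apart, inside the margin.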